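I start where the forecaster started. It could see the structures, the bonds that change, the level and the medium. It could see no number from the calculation, neither a length nor an energy. I write the step down before anything else: `CC[B:5](CC)[C@@H:4]1[CH:9]=[CH:2][C:3](C(F)(F)F)=[CH:8]1>>CC[B:5](CC)[C@H:9]1[CH:4]=[CH:8][C:3](C(F)(F)F)=[CH:2]1`.

I read the left side. The ring has five carbons: C4, C9, C2, C3 and C8. C4 is the saturated ring carbon, and it carries the boron B5 with its two ethyl groups. C9 and C2 share a double bond, and so do C3 and C8. C3 carries the trifluoromethyl group. I read the right side. The boron now stands on C9, the neighbour of C4. So B5-C9 forms and B5-C4 breaks. The ring has to answer that. C4-C8 rises to a double bond, and C2-C3 rises to a double bond. C9-C2 drops to a single bond, and C3-C8 drops to a single bond.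

The step drawn here, read from left to right, is a [1,5]-sigmatropic shift of a boryl group around a cyclopentadiene ring.

The two sides of this step are mirror images of one molecule, which a drawing without stereo marks does not show: the step is degenerate.

Now the forecast. The forecaster reasoned that the boron carries an empty p orbital. It expected that orbital to let the boron sit above the edge between C4 and C9. The forecaster pictured a bridged arrangement with partial bonds to both carbons at once. The forecaster argued that such a bridge should make a boron shift easier than a hydrogen shift. The trifluoromethyl group on C3 should weaken the donation from the ring into the boron orbital, and that should add a small penalty to the barrier. The forecaster judged the two ends to be constitutionally identical, so the step should be thermoneutral. The boron should then stand about equally far from C4 and C9, and the forecaster concluded that the transition state would be central. Both boron contacts should be stretched beyond a normal single bond, and the forecaster judged them to be short of separation. From the ease of the shift and the penalty the forecaster arrived at one figure for the barrier.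

I go to the geometry now and leave the energy for the end. I take the bond that breaks. The calculation has B5-C4 measuring 1.62 Å at the reactant end of the path. The optimised saddle point has B5-C4 measuring 1.80 Å at the transition state. The forecast of 2.15 Å for B5-C4 came out 0.35 Å too long.

I take the bond that forms, starting from the other end. The path ends with B5-C9 measuring 1.62 Å at the product end of the path. The transition state has B5-C9 measuring 1.80 Å at the transition state. The forecast of 2.15 Å for B5-C9 came out 0.35 Å too long. B5-C9 at the transition state, 1.80 Å, and B5-C4, 1.80 Å, are about the same.

Lengths are one measure, and I want a second one. For that measure, charges are IAO charges and bond orders are Wiberg bond orders in the IAO basis, at B3LYP-D3(BJ)/def2-SVP. The two boron contacts show a B5-C9 bond order of 0.52 at the transition state and a B5-C4 bond order of 0.51. How far has each one travelled? B5-C9 has covered 54% of the way to its product bond order, and B5-C4 has covered 48% of the way to its product bond order. The two forming and breaking bonds have made 51% of their change in bond order on average. The blind forecast that the transition state would be central holds: this is a central transition state.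

The ring moves in the same step, so I check it. Two of its bonds show a C4-C8 bond order of 1.31 at the transition state and a C2-C3 bond order of 1.41. The other two show a C9-C2 bond order of 1.30 and a C3-C8 bond order of 1.40.

Charges next, each atom set beside itself at the start. Boron has a charge of 0.34 e on B5 at the reactant end of the path, then a charge of 0.29 e on B5 at the transition state. The carbon it leaves has a charge of -0.23 e on C4 at the reactant end of the path, then a charge of -0.18 e on C4 at the transition state. The carbon it reaches has a charge of -0.14 e on C9 at the reactant end of the path, then a charge of -0.19 e on C9 at the transition state.

One question remains: how high is the pass?

Here the level is ωB97M-V/def2-TZVP//B3LYP-D3(BJ)/def2-SVP in the gas phase, energies are told in electronic energy with zero-point energy and a barrier is measured from the minimum at the reactant end of the path, save where something else is named.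

The calculation gives a 3.3 kcal/mol barrier at ωB97M-V/def2-TZVP//B3LYP-D3(BJ)/def2-SVP in the gas phase, in electronic energy with zero-point energy, above the minimum at the reactant end of the path. The blind forecast of 10.0 kcal/mol for the barrier in electronic energy with zero-point energy above the minimum at the reactant end of the path at ωB97M-V/def2-TZVP//B3LYP-D3(BJ)/def2-SVP in the gas phase came out 6.7 kcal/mol too high.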